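`Fc1ccc(-c2cccc[n:3]2)cc1.C[C:5](=[O:4])[O:7][OH:2]`

On the left stand two molecules. One is a pyridine, a six-membered ring with one nitrogen, N3. N3 is bonded to two ring carbons: one bears a hydrogen, the other bears a phenyl ring with a fluorine para to the link between the two rings. N3 itself bears no hydrogen and no charge as drawn. The other molecule is peracetic acid. Its carbon C5 bears a methyl group, a double bond to O4 and a single bond to O7; O7 is joined to O2, and O2 bears H2. The oxygen that reaches the nitrogen is thus the end oxygen of a chain of two oxygens, and the hydrogen on it stands on the same oxygen. The reaction as drawn is `Fc1ccc(-c2cccc[n:3]2)cc1.C[C:5](=[O:4])[O:7][OH:2]>>Fc1ccc(-c2cccc[n+:3]2[O-:2])cc1.C[C:5]([OH:4])=[O:7]`. The step drawn here, read from left to right, is an oxidation of a pyridine at nitrogen to its N-oxide by a peracid.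

N3 takes up O2: the new bond N3-O2 forms and O2-O7 breaks. O2 also parts with its hydrogen: O2-H2 breaks and H2-O4 forms, which hands H2 to the carbonyl oxygen of the same molecule. At C5 the two oxygens trade places: C5-O4 drops to a single bond and O7-C5 rises to a double bond. In the pyridine product, O2 is bonded to N3 alone, N3 bears a formal positive charge and O2 a formal negative one. The other product is acetic acid.

The class here is one where two molecules meet at the saddle point; the barriers stand above the separated molecules, and B3LYP-D3(BJ)/def2-SVP supplied energies, geometries and harmonic frequencies, for ideal gases at 298.15 K, 1 atm each. The Gibbs free energy of activation is the electronic barrier plus the changes in zero-point energy and thermal enthalpy, plus the entropy term, which is minus the temperature times the change in entropy. +11.7 kcal/mol: that is the correction of this step, whose barrier is 11.6 kcal/mol in electronic energy and 23.3 kcal/mol in free energy. The entropy term alone comes to +12.0 kcal/mol: at the saddle point two molecules move as one unit, and free motion has turned into vibration. With 58 of the class's steps counted the median correction is +10.2 kcal/mol; four in five range from +9.7 kcal/mol to +12.4 kcal/mol; the step told here lies inside that range. The electronic barrier of a further step, raised by 10.2 kcal/mol, estimates the barrier in free energy; the margin, 2.2 kcal/mol, was enough for at least four in five counted steps. Here: 21.8 kcal/mol by the sum, 23.3 kcal/mol by the calculation: 1.5 kcal/mol apart, inside the margin. For steps of this kind the more reliable ωB97M-V/def2-TZVP puts the electronic barrier about 11 kcal/mol higher than B3LYP-D3(BJ)/def2-SVP does, which would make it about 23 kcal/mol for this step.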